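Question: for the step `C/[N:9]=[CH:7]/C.[H]/N=[CH:8]\[CH2:1][OH:3]>>[O:3]=[CH2:1].[H]/N=[CH:8]\[N:9](C)[CH2:7]C`, how high is the barrier, and how does the number depend on the level at which the energy is evaluated?

Answer. The structures come first. In `[H]/N=[CH:8]\[CH2:1][OH:3]` the imine carbon C8 carries a hydrogen and the methylene carbon C1. C1 in turn bears the hydroxyl group, made of O3 and H3. In `C/[N:9]=[CH:7]/C` the nitrogen N9 carries a methyl group and is doubly bonded to C7, which carries a second methyl group and a hydrogen. On the product side stand `[O:3]=[CH2:1]` and `[H]/N=[CH:8]\[N:9](C)[CH2:7]C`. Reading one side against the other, H3-C7 forms and C8-N9 forms, while O3-H3 breaks and C1-C8 breaks. C1-O3 rises to a double bond, and C7-N9 drops to a single bond. The hydroxyl hydrogen thus passes to the carbon of the partner imine, the nitrogen of that imine takes the place of C1 on C8, and C1 leaves with O3 as the small carbonyl product. At the saddle point the reacting atoms C1, O3, H3, C7, N9 and C8 form a ring of six atoms.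

The saddle point and the minima on both sides were optimised at B3LYP-D3(BJ)/def2-SVP, and every other level is a single point on those geometries. What remains open is this: how high is the climb at the geometry's own level, what do the other two levels make of it, and is energy released in the step?

A convention is needed for the energies: what follows is electronic energy at B3LYP-D3(BJ)/def2-SVP in the gas phase wherever nothing else is named, with each barrier counted from the separated molecules. For the climb to the six-membered saddle point the calculation finds a 52.2 kcal/mol barrier in electronic energy above the separated molecules at B3LYP-D3(BJ)/def2-SVP in the gas phase. The products are reached with a -7.7 kcal/mol reaction energy in electronic energy between the separate, relaxed molecules of the two sides at B3LYP-D3(BJ)/def2-SVP in the gas phase.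

Next comes the level that shares this basis set. The single points yield a 60.2 kcal/mol barrier in electronic energy above the separated molecules at B3LYP/def2-SVP//B3LYP-D3(BJ)/def2-SVP in the gas phase. Set against B3LYP-D3(BJ)/def2-SVP, B3LYP/def2-SVP//B3LYP-D3(BJ)/def2-SVP raises the barrier, counted from the separated molecules, by 8.0 kcal/mol, both in electronic energy in the gas phase. The balance between the two sides is a -5.4 kcal/mol reaction energy in electronic energy between the separate, relaxed molecules of the two sides at B3LYP/def2-SVP//B3LYP-D3(BJ)/def2-SVP in the gas phase.

The third level has another name in both parts. Here the climb comes out as a 64.7 kcal/mol barrier in electronic energy above the separated molecules at ωB97M-V/def2-TZVP//B3LYP-D3(BJ)/def2-SVP in the gas phase. Set against B3LYP-D3(BJ)/def2-SVP, ωB97M-V/def2-TZVP//B3LYP-D3(BJ)/def2-SVP raises the barrier, counted from the separated molecules, by 12.5 kcal/mol, both in electronic energy in the gas phase. The computed balance of the step is a -3.8 kcal/mol reaction energy in electronic energy between the separate, relaxed molecules of the two sides at ωB97M-V/def2-TZVP//B3LYP-D3(BJ)/def2-SVP in the gas phase.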